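In `C=[C:3]=[CH:1]C.C[C:9](N)=[O:7]>>C=[C:3]1[C:9](C)(N)[O:7][CH:1]1C`, C9-C3 and O7-C1 have to be made while C1-C3 and C9-O7 drop to single bonds: how far apart do the barriers from two kinds of calculation lie, and what do I allow for on a next step of this class?

The steps of one class all share one pattern of changing bonds between the same elements; in this step a carbon-carbon bond forms, a carbon-oxygen bond forms, a carbon-carbon double bond becomes a single bond and a carbon-oxygen double bond becomes a single bond; the members are steps that start from two molecules, taken from a public data set and computed anew. Membership goes by the changing bonds and by which of them share an atom, not by what else the molecules bear; the largest member has 10 non-hydrogen atoms.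

Take the two molecules in turn. One is buta-1,2-diene, an allene: C3 is its central carbon, doubly bonded to a methylene end and to C1, and C1 carries a hydrogen and a methyl group. The other is acetamide, whose C9 carries a methyl group and an amino group beside its double bond to O7. The new bond C9-C3 links the amide carbon to the central allene carbon, and the new bond O7-C1 links the amide oxygen to the allene carbon with the methyl group. At the saddle point the reacting atoms form a ring of four atoms. The product is an oxetane, its four-membered ring made of C3, C9, O7 and C1: C3 bears an exocyclic methylene by a double bond, C9 the methyl and amino groups, and C1 a methyl group and a hydrogen.

Counted from the separated molecules: electronic energies, gas phase, geometries from B3LYP-D3(BJ)/def2-SVP throughout. At M06-2X/def2-TZVP this step's barrier is 62.7 kcal/mol, at ωB97M-V/def2-TZVP 60.3 kcal/mol: a move by -2.4 kcal/mol. Among the 193 steps of its class computed alike the median move is -1.5 kcal/mol; between -2.3 kcal/mol and -0.9 kcal/mol lie eight of ten: this step lies under the lower end of that span. What carries over to a next step computed alike is the barrier at M06-2X/def2-TZVP plus the class's median, with an allowance of 0.8 kcal/mol, as an estimate of the barrier at ωB97M-V/def2-TZVP: in the class itself that held for eight of ten or more of the steps. If nothing is added, this step's barrier at M06-2X/def2-TZVP is 2.4 kcal/mol off the one at ωB97M-V/def2-TZVP; adding the median gives 61.2 kcal/mol and leaves 0.9 kcal/mol: outside the allowance. This step is one of the 193 steps counted.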